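`C1C[N+:4]([O-:7])=[CH:3]C1.C/[CH:2]=[CH:9]/C>>C[C@@H:2]1[C@H:3]2CCC[N:4]2[O:7][C@H:9]1C`

`C1C[N+:4]([O-:7])=[CH:3]C1.CO/[CH:9]=[CH:2]/C>>CO[C@H:9]1[O:7][N:4]2CCC[C@H:3]2[C@@H:2]1C`

As drawn, from left to right, either reaction is a 1,3-dipolar cycloaddition of a nitrone to an alkene.

Both reactions use the same nitrone, a five-membered ring of N4, C3 and three methylene carbons. N4 bears the formal positive charge and is joined to O7, which bears the formal negative charge, and to C3 by a double bond. The partner in both is an open-chain alkene with a trans double bond C2-C9 and a methyl group on C2. In both reactions two bonds form, C3-C2 and O7-C9; C3-N4 drops to a single bond, C2-C9 drops to a single bond, and no bond breaks. The methyl member and the methoxy member differ in one group, and that group stands on C9: a methyl group in the methyl member, a methoxy group in the methoxy member. C9 is itself an atom that gains a bond, the one to O7. Each product is neutral and bicyclic: a new five-membered ring of O7, N4, C3, C2 and C9, an isoxazolidine, shares the C3-N4 bond with the original ring. In each product C2 keeps its methyl group and C9 keeps the group it carried in the alkene.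

Electronic energy and the level B3LYP-D3(BJ)/def2-SVP apply to every barrier here; a barrier means, for both members, the height above the separated molecules; two barriers that lie 1.0 kcal/mol or less apart count as too close to call; both media use one set of geometries, optimised in the gas phase. In the gas phase one finds a barrier of 10.7 kcal/mol for the methyl member and of 7.1 kcal/mol for the methoxy member; the methoxy member's is the lower by 3.6 kcal/mol. In a conductor-like polarizable continuum model of acetonitrile, the methyl member has a barrier of 13.8 kcal/mol and the methoxy member one of 11.1 kcal/mol; the methoxy member's is the lower by 2.7 kcal/mol. Set against the gas phase, the conductor-like model of acetonitrile moves the methyl member's barrier by +3.1 kcal/mol and the methoxy member's by +4.0 kcal/mol; the methoxy member's barrier less the methyl member's makes a gap of -3.6 kcal/mol before the change and of -2.7 kcal/mol after, a move of 0.9 kcal/mol. Over 348 counted pairs, made of 443 reactions of this class, a barrier's move has a median size of 3.1 kcal/mol, a gap's move one of 0.5 kcal/mol, and eight of ten gaps move by no more than 1.0 kcal/mol; the order that is called in the gas phase, in 252 pairs, stands in the conductor-like model of acetonitrile in 222, is turned round in 2 and is too close to call in 28; this pair is one of those counted. With a further pair of the class in view, carry the gap over from the gas phase to the conductor-like model of acetonitrile unchanged and allow 1.0 kcal/mol, which covers eight cases of ten; a barrier by itself moves by 3.1 kcal/mol in the median, at least twice as far as a gap (0.5 kcal/mol); what is counted is what the change of medium does to a pair's gap, not the error of the continuum model. For this pair the gap's move is 0.9 kcal/mol: within the 1.0 kcal/mol that covers eight cases of ten; and the order stands: the lower barrier is the methoxy member's in the gas phase and in the conductor-like model of acetonitrile.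

How often such an estimate holds was counted on some computed cases of the class; for further cases it may hold less often.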